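`C[CH:3](C)[C:9]1([S@:6](C)=[O:7])CCCC1`

One bond has to be made, H3-O7, and two have to be broken, H3-C3 and C9-S6, in `C[CH:3](C)[C:9]1([S@:6](C)=[O:7])CCCC1>>C[C:3](C)=[C:9]1CCCC1.C[S:6][OH:7]`.

As drawn, from left to right, this step is a sulfoxide syn elimination.

What is the molecule on the left? It is a cyclopentane whose ring carbon C9 carries two substituents outside the ring. One is an isopropyl group, attached through C3, which bears H3 and two methyl groups. The other is a methylsulfinyl group, attached through S6, which bears a methyl group and O7 and is drawn with a defined configuration.

What stands on the right? There are two molecules. One is a hydrocarbon: the cyclopentane ring with C9 joined to C3, and C3 bearing its two methyl groups and no hydrogen. The other is methanesulfenic acid, in which S6 holds its methyl group and O7, and O7 carries the former H3.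

How do the named atoms change partners? H3 passes from C3 to O7. S6 leaves C9, and the stereocentre drawn at S6 is gone, with two neighbours left on that atom. C3-C9 rises to a double bond. The oxygen, drawn double to S6 on the left, is drawn single to it on the right.

The two levels differ in how the energy is computed, not in the structures: the geometries are those of B3LYP-D3(BJ)/def2-SVP; electronic energies in the gas phase are used throughout; a reaction energy is the difference between the separate, relaxed molecules of the two sides.

This step's reaction energy reads 9.6 kcal/mol at B3LYP-D3(BJ)/def2-SVP and 15.7 kcal/mol at ωB97M-V/def2-TZVP: the reaction energy shifts by +6.1 kcal/mol.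

Among the 121 steps counted for this class, the shift has its median at +6.0 kcal/mol; +4.6 kcal/mol to +7.3 kcal/mol holds eight of ten; this step, not one of those counted, lies inside that span.

With a further step of this class in hand, the estimate of the reaction energy at ωB97M-V/def2-TZVP is the value at B3LYP-D3(BJ)/def2-SVP plus 6.0 kcal/mol, with a margin of 1.4 kcal/mol, as far as that span reaches from the median; such a margin covers the move from one level to the other and says nothing of the error left at the second.

Applied to this step, the rule turns 9.6 kcal/mol into 15.6 kcal/mol (plus 6.0 kcal/mol), against 15.7 kcal/mol at ωB97M-V/def2-TZVP; the two values lie 0.1 kcal/mol apart, inside the margin; taken over unchanged, the value at B3LYP-D3(BJ)/def2-SVP would lie 6.1 kcal/mol from the one at ωB97M-V/def2-TZVP.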